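`C[C:8](=[CH:2][CH-:3][N+:6](c1ccco1)=[CH2:9])[CH3:1]`

The bonds to be made and broken are H1-C9 and H1-C1, named by the labels of `C[C:8](=[CH:2][CH-:3][N+:6](c1ccco1)=[CH2:9])[CH3:1]>>C[C:8](/[CH:2]=[CH:3]\[N:6](c1ccco1)[CH3:9])=[CH2:1]`.

As drawn, from left to right, this step is a [1,6] shift of hydrogen from a methyl group, cis to the dipole on the far carbon of the vinyl group, to the methylene end of a vinyl azomethine ylide, giving an N-methyl-1-aminodiene.

What is the molecule on the left? It is an ylide, neutral overall, with two formal charges: N6 carries the plus charge and C3, a carbon bearing one hydrogen, carries the minus charge. N6 holds a furan ring through the ring carbon next to the oxygen, and it is double-bonded to the methylene carbon C9. C3 is joined to C2, which is double-bonded to C8. C8 carries two methyl groups, and C1 is the carbon of one of them.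

What is the molecule on the right? It is an uncharged diene. N6 holds three carbons by single bonds: the furan ring carbon, C3 and the methyl carbon C9. The chain from C3 runs through C2 and C8 to the methylene end C1, and C8 carries one methyl group. As drawn, C8 and N6 stand cis across C2-C3.

What changes between the two sides? H1 leaves C1 and passes to C9: the H1-C1 bond is gone and the H1-C9 bond is new. C1-C8 and C2-C3 each rise to a double bond, while C8-C2 and N6-C9 each drop to a single bond. The formal charges on N6 and C3 are gone.

The comparison is of electronic energies in the gas phase; each reaction energy is taken between the reactant and the product, each at its lowest located minimum; the two levels differ in how the energy is computed, not in the structures: the geometries are those of B3LYP-D3(BJ)/def2-SVP.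

For this step the calculation gives a reaction energy of -29.7 kcal/mol at M06-2X/def2-TZVP and of -31.5 kcal/mol at ωB97M-V/def2-TZVP; that is a shift of -1.8 kcal/mol.

Over 127 counted steps of this class, shifts run from -2.6 kcal/mol to -1.0 kcal/mol in eight cases of ten, with a median of -1.7 kcal/mol; among those counted, this step lies inside that span.

For a further step in this class, its reaction energy at M06-2X/def2-TZVP less 1.7 kcal/mol stands for the one at ωB97M-V/def2-TZVP, allowing 0.9 kcal/mol, that span's farthest reach from its median; the margin is on the shift between the two levels alone, not on how accurate either level is; the margin, 0.9 kcal/mol, is more than half of the median's 1.7 kcal/mol: the rule tells which way the reaction energy shifts rather than by how much.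

Applied to this step, the rule turns -29.7 kcal/mol into -31.4 kcal/mol (less 1.7 kcal/mol); at ωB97M-V/def2-TZVP the calculation gives -31.5 kcal/mol, 0.1 kcal/mol away, inside the margin; taken over unchanged, the value at M06-2X/def2-TZVP would lie 1.8 kcal/mol from the one at ωB97M-V/def2-TZVP.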